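In `c1cccc(c1)-n1c(-c2ccc(O)c([C@@:5]([NH2+:8]CCC)([O-:9])OCC(F)(F)F)c2)cc2CCCCc12.c1[nH:6][c:2](=[O:11])ccc1>>C1CCc2cc(n(c2C1)-c1ccccc1)-c1cc([C@:5](OCC(F)(F)F)([OH:9])[NH:8]CCC)c(cc1)O.[c:2]1([OH:11])cccc[n:6]1`, C5 on the left carries four groups: O9 with a formal negative charge, N8 with a formal positive charge, a trifluoroethoxy group and a hydroxyphenyl ring. N8 also bears a propyl group and two hydrogens, one of them H8. In the pyridone, N6 bears H6 and sits next to C2, which carries O11 as its carbonyl oxygen.

Which bonds have to change? O9-H6 and H8-O11 form; N8-H8 and N6-H6 break. H6 goes from N6 to O9, and H8 goes from N8 to O11. The step is a proton relay by way of 2-pyridone which converts a zwitterionic tetrahedral adduct into the neutral form.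

Now the picture at the transition state. Which of the two new bonds is the shorter there? O9-H6 in the transition structure, 1.16 Å, is shorter than H8-O11, 1.39 Å. For comparison, the product has O9-H6 of length 0.99 Å at the product end and H8-O11 at 1.00 Å at the product end.

And the two bonds that break? N8-H8 at the saddle, 1.15 Å, is shorter than N6-H6, 1.33 Å. The reactant, for its part, has an N8-H8 separation of 1.05 Å at the start of the path and N6-H6 at 1.04 Å at the reactant end of the path.

How much bonding does each hydrogen share with its two neighbours? Here GFN2-xTB gave the Wiberg bond orders. H6, between N6 and O9, has an N6-H6 bond order of 0.38 at the transition state and an O9-H6 bond order of 0.49. H8, between N8 and O11, has an N8-H8 bond order of 0.61 and an H8-O11 bond order of 0.27.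

What of the carbon-oxygen bonds at the two receiving oxygens? The optimised saddle point shows an O9-C5 bond order of 1.13 and an O11-C2 bond order of 1.37.

How high is the barrier, and where does the step finish in energy? As for the convention, gas-phase electronic energy is meant, measured from the minimum at the start of the path, if nothing else is said; in that minimum the molecules form a single complex. The source of the structures and energies is the neural network potential OrbMol v2. The computed step has a barrier that comes to 6.1 kcal/mol. Its balance is a reaction energy that comes to -2.8 kcal/mol between the minima at either end, with the products together as one complex. One initial conformer underlies the barrier. The potential was built to copy ωB97M-V in def2-TZVPD. To match DFT on steps of this kind, the energy of the saddle point was lowered by three tenths of a kcal/mol.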